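The ring in which the bonds change is read from the reaction as drawn: `C[N-:7][N+:6]#[C:9]C(F)(F)F.C[C:1]([N+](=O)[O-])=[CH2:2]>>C[N:7]1[N:6]=[C:9](C(F)(F)F)[C@:1](C)([N+](=O)[O-])[CH2:2]1`. As drawn, from left to right, this step is a 1,3-dipolar cycloaddition of a nitrile imine to an alkene.

Which atoms does each molecule bring to that ring? The nitrile imine `C[N-:7][N+:6]#[C:9]C(F)(F)F` brings three, the chain N7, N6 and C9, with a formal negative charge on N7, a formal positive charge on N6, and a triple bond drawn between N6 and C9. The alkene `[CH2:2]=[C:1](C)[N+](=O)[O-]` brings two, C1 and C2, joined by a double bond.

What sits at those atoms? N7 carries a methyl group, and C9 carries a trifluoromethyl group. C1 carries a methyl group and a nitro group, and C2 is a methylene end.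

What stands on the product side? There is one molecule, `C[N:7]1[CH2:2][C@@:1](C)([N+](=O)[O-])[C:9](C(F)(F)F)=[N:6]1`, with a five-membered ring in which N7 and N6 are neighbours.

Which bonds are new, and which are gone? Two bonds form: the new bond C9-C1 and the new bond N7-C2. No bond breaks as drawn. C1-C2 drops to a single bond. C9-N6, triple on the left, is drawn double on the right.

What else differs in the drawing? The formal charges on N7 and N6 are gone from the product. C1 is drawn as a stereocentre with one configuration.

Everything here is at B3LYP-D3(BJ)/def2-SVP in the gas phase, the geometries and harmonic frequencies too; both reaction energies are differences between the separate, relaxed molecules of the two sides, product side less reactant side; throughout this class two molecules become one. A correction of +4.6 kcal/mol leads from this step's reaction energy of -67.9 kcal/mol in electronic energy to -63.3 kcal/mol with zero-point energy. The correction is a change in zero-point energy, the energy that every vibration keeps even at absolute zero: one molecule made from two has more vibrations than the two had together. Whatever the class, over 22,029 computed steps in which two molecules become one, the largest with 28 non-hydrogen atoms, the median correction is +4.5 kcal/mol, four in five from +3.4 kcal/mol to +5.6 kcal/mol; so a step of no known class is estimated by its electronic reaction energy plus 4.5 kcal/mol, with 1.1 kcal/mol as the margin. That margin comes from the classes counted, most of them cycloadditions, and holds less often outside them. Among 324 counted steps of this class the median correction is +5.7 kcal/mol; +4.5 kcal/mol to +6.3 kcal/mol holds four in five; this step lies inside that range. The class's rule gives a further step's reaction energy with zero-point energy as its electronic reaction energy plus 5.7 kcal/mol, give or take 1.2 kcal/mol (how far that range reaches from its median); what the margin covers is the correction's spread, not the error of a reaction energy. Here the rule by the count of molecules yields -63.4 kcal/mol and the calculation -63.3 kcal/mol: a gap of 0.1 kcal/mol, inside that rule's margin of 1.1 kcal/mol. With the class known, -67.9 kcal/mol plus 5.7 kcal/mol comes to -62.2 kcal/mol, which leaves 1.1 kcal/mol to the computed -63.3 kcal/mol, inside the class's margin of 1.2 kcal/mol; on this step the rule by the count of molecules is the closer of the two.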